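Start with the groups on the reacting atoms in `COC[N:3]=[N+:1]=[N-:4].CN(C)/[CH:6]=[CH:7]/C#N>>COC[N:3]1[N:1]=[N:4][C@@H:7](C#N)[C@@H:6]1N(C)C`. A methoxymethyl group sits on N3 at one end of the azide, and N4 at the other end carries no substituent. On the alkene, a dimethylamino group sits on C6 and a cyano group on C7.

The step drawn here, read from left to right, is a 1,3-dipolar cycloaddition of an azide to an alkene.

Two bonds form, N3-C6 and N4-C7, and the product holds a five-membered ring of N3, N1, N4, C7 and C6. N3-N1 and C6-C7 each drop to a single bond.

How high should the barrier be, judged from these groups alone? The forecaster reasoned that the dimethylamino and cyano groups would give the alkene a polarisation suited to the azide. It reasoned that this pairing should bring the barrier beneath that of an azide adding to a plain alkene. The forecaster argued that an alkyl azide would remain an unactivated dipole. It expected a further cost from joining two separate molecules into a ring and from losing the enamine conjugation.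

And how far down should the step lead? The forecaster reasoned that two pi bonds would become two sigma bonds in a five-membered ring. It expected the lost enamine conjugation to trim that gain, and it expected the step to stay clearly downhill.

Now for the calculation. What follows is electronic energy at ωB97M-V/def2-TZVP on geometries from B3LYP-D3(BJ)/def2-SVP in the gas phase, with each barrier counted from the separated molecules, wherever nothing else is named. The reacting pair faces a barrier that comes to 19.5 kcal/mol above the separated molecules, in electronic energy at ωB97M-V/def2-TZVP//B3LYP-D3(BJ)/def2-SVP in the gas phase. On that height, the blind forecast of 16.0 kcal/mol for the barrier in electronic energy above the separated molecules at ωB97M-V/def2-TZVP//B3LYP-D3(BJ)/def2-SVP in the gas phase was 3.5 kcal/mol too low.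

What becomes of this figure when the kind of energy changes? The next kind along gives a barrier that comes to 20.4 kcal/mol above the separated molecules, in electronic energy with zero-point energy at ωB97M-V/def2-TZVP//B3LYP-D3(BJ)/def2-SVP in the gas phase. Then comes a barrier that comes to 19.8 kcal/mol above the separated molecules, in enthalpy at ωB97M-V/def2-TZVP//B3LYP-D3(BJ)/def2-SVP in the gas phase. The step to free energy brings a barrier that comes to 33.5 kcal/mol above the separated molecules, in free energy (harmonic, 1 atm) at ωB97M-V/def2-TZVP//B3LYP-D3(BJ)/def2-SVP in the gas phase. The treatment of the low modes gives a barrier that comes to 34.4 kcal/mol above the separated molecules, in free energy (low modes after Grimme, 1 atm) at ωB97M-V/def2-TZVP//B3LYP-D3(BJ)/def2-SVP in the gas phase.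

What does the standard state do? The standard state for dissolved molecules is a fixed concentration, unit molarity, in place of a fixed pressure. On that state the harmonic treatment gives a barrier that comes to 31.6 kcal/mol above the separated molecules, in free energy (harmonic, 1 M) at ωB97M-V/def2-TZVP//B3LYP-D3(BJ)/def2-SVP in the gas phase. The low modes after Grimme give a barrier that comes to 32.5 kcal/mol above the separated molecules, in free energy (low modes after Grimme, 1 M) at ωB97M-V/def2-TZVP//B3LYP-D3(BJ)/def2-SVP in the gas phase.

How much hangs on the level of theory? Level after level on the same structures (the saddle point and the minima on both sides, from B3LYP-D3(BJ)/def2-SVP), the barrier in electronic energy above the separated molecules in the gas phase reads 14.6 kcal/mol at B3LYP-D3(BJ)/def2-SVP, 12.7 kcal/mol at B3LYP-D3(BJ)/6-31G(d), 22.9 kcal/mol at M06-2X/def2-TZVP, 18.7 kcal/mol at ωB97X-D/6-311+G(d,p) and 19.5 kcal/mol at ωB97M-V/def2-TZVP. Gap by gap, with B3LYP-D3(BJ)/def2-SVP as the reference, B3LYP-D3(BJ)/6-31G(d)//B3LYP-D3(BJ)/def2-SVP gives a barrier, counted from the separated molecules, that is 1.9 kcal/mol lower, in electronic energy in the gas phase. Next, with B3LYP-D3(BJ)/def2-SVP as the reference, M06-2X/def2-TZVP//B3LYP-D3(BJ)/def2-SVP gives a barrier, counted from the separated molecules, that is 8.3 kcal/mol higher, in electronic energy in the gas phase. Finally, with B3LYP-D3(BJ)/def2-SVP as the reference, ωB97X-D/6-311+G(d,p)//B3LYP-D3(BJ)/def2-SVP gives a barrier, counted from the separated molecules, that is 4.1 kcal/mol higher, in electronic energy in the gas phase.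

Where does the step lead? The path ends with a reaction energy that comes to -6.0 kcal/mol between the minima at the two ends of the path, in electronic energy at B3LYP-D3(BJ)/def2-SVP in the gas phase. The same structures give a reaction energy that comes to -13.7 kcal/mol between the minima at the two ends of the path, in electronic energy at ωB97M-V/def2-TZVP//B3LYP-D3(BJ)/def2-SVP in the gas phase. The calculation also holds a reaction energy that comes to -20.3 kcal/mol between the separate, relaxed molecules of the two sides, in electronic energy at ωB97M-V/def2-TZVP//B3LYP-D3(BJ)/def2-SVP in the gas phase. The blind forecast of -25.0 kcal/mol for the reaction energy in electronic energy between the separate, relaxed molecules of the two sides at ωB97M-V/def2-TZVP//B3LYP-D3(BJ)/def2-SVP in the gas phase was 4.7 kcal/mol too low.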